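Start with the groups as drawn in `C[C:5]#[N+:2][O-:4].COC(=O)[C:9]1=[CH:7]CCC1=O>>COC(=O)[C@:9]12C(=O)CC[C@H:7]1[C:5](C)=[N:2][O:4]2`. In the small partner, C5 carries a methyl group and a triple bond to N2. N2 bears a formal plus charge, and O4, at the end of the chain, bears a formal minus charge. In the other partner, the carbon-carbon double bond C7-C9 sits in a five-membered ring. C9 carries the methyl ester and is joined to the ketone carbon of the ring, so it has two carbonyl groups right beside it and no hydrogen. C7 carries one hydrogen and a ring methylene.

The two ends of the chain, C5 and O4, are the atoms that reach the ring alkene, and the labels say how: C5 goes to C7, and O4 goes to C9. Two bonds form, C5-C7 and O4-C9, and no bond breaks. C7-C9 drops to a single bond, and C5-N2 is drawn as a double bond in the product. The formal charges on N2 and O4 are gone from the drawing of the product. The methyl group on C5, the ester and the ketone all come through as they were drawn.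

The product has a new five-membered ring of O4, N2, C5, C7 and C9, and this ring shares C7-C9 with the old carbon ring. C9 now holds the ester, the ketone carbon, O4 and C7, with no hydrogen on it, and C7 keeps its hydrogen. At the transition state the reacting atoms form a ring of five atoms.

Each number in a solvent rests on single points at the gas-phase geometries, in electronic energy at B3LYP-D3(BJ)/def2-SVP, and is set against the gas phase; the barrier is counted from the complex of the two partners; up to 0.5 kcal/mol counts as about the same. The calculation gives this step a barrier of 16.7 kcal/mol in the gas phase. In acetonitrile the conductor-like model lowers the barrier by 2.7 kcal/mol and SMD lowers it by 2.5 kcal/mol. In toluene the conductor-like model lowers the barrier by 1.3 kcal/mol and SMD lowers it by 0.8 kcal/mol. Of the two solvents in the conductor-like model, acetonitrile gives the lower barrier, by 1.4 kcal/mol. By charge is meant the IAO charge. The labelled atoms are C5, N2 and O4 of the small partner and the ring carbons C7 and C9 of the other, and at them C5-C7 and O4-C9 form, C7-C9 drops to a single bond, and C5-N2 drops to a double bond. Signs aside, the labelled atoms bear 0.12 e less charge at the transition state than at the reactant end of the path. Take 100 steps computed alike whose labelled atoms bear over 0.10 e less charge, signs aside, at the transition state: acetonitrile in the conductor-like model lowers the barrier in 31 of them, leaves it about the same in 36 and raises it in 33; this step is among the 31 with the lower barrier; in SMD acetonitrile lowers this step's barrier.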